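How do I read this step from its structures, and what barrier should I allow for on the next one of its class?

Start with the groups at the reacting atoms, which the drawing gives: `C1COC([C:4](COC/[CH:2]=[CH:7]/[CH:1]=[CH2:5])=[CH2:9])O1>>C1COC([C@:4]23COC[C@@H:2]2[CH:7]=[CH:1][CH2:5][CH2:9]3)O1`. The step drawn here, read from left to right, is an intramolecular Diels-Alder reaction.

The reactant `[CH2:5]=[CH:1]/[CH:7]=[CH:2]/COC[C:4](=[CH2:9])C1OCCO1` is one open chain that carries both reacting parts. At one end stands a conjugated diene of four carbons, C2, C7, C1 and C5, with C7-C2 and C5-C1 as its double bonds and C1-C7 as the single bond between them. C5 is a bare methylene end. C1 and C7 each bear one hydrogen and nothing else. C2 bears one hydrogen and a methylene group, and that methylene is bonded to an ether oxygen. A further methylene on the other side of the oxygen leads to C4. C4 is doubly bonded to C9, a second bare methylene end. Besides C9 and that methylene, C4 bears the acetal carbon of a dioxolane ring; this carbon has one hydrogen and two ring oxygens.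

Two bonds form. C5-C9 forms between the two methylene ends, and C2-C4 forms between the two carbons that carry the tether. C5-C1 drops to a single bond. C7-C2 drops to a single bond. C9-C4 drops to a single bond. C1-C7 rises to a double bond.

The product `[CH:1]1=[CH:7][C@H:2]2COC[C@:4]2(C2OCCO2)[CH2:9][CH2:5]1` holds a new six-membered ring of C2, C7, C1, C5, C9 and C4. C2-C4 also closes a five-membered ring through the tether and its oxygen. C4 now bears four carbons, one of them the acetal carbon, and C2 keeps its hydrogen.

The geometries come from B3LYP-D3(BJ)/def2-SVP; the barriers, electronic energies in the gas phase, count from the reactant at its lowest located minimum. This step's barrier reads 30.2 kcal/mol at B3LYP/def2-SVP and 22.7 kcal/mol at B3LYP-D3(BJ)/def2-SVP, a move by -7.5 kcal/mol. Eight of ten of the 329 steps of its class computed alike show a move between -9.0 kcal/mol and -4.6 kcal/mol, with a median of -7.3 kcal/mol: this step lies inside that span. For a next step of this class computed alike: add the class's median to the barrier at B3LYP/def2-SVP and allow for 2.7 kcal/mol: so near the sum came to the barrier at B3LYP-D3(BJ)/def2-SVP in eight of ten or more of these steps. For this step too the sum came within the allowance: 22.9 kcal/mol, 0.2 kcal/mol from its barrier at B3LYP-D3(BJ)/def2-SVP.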